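The groups around the reacting atoms can be read off the drawn step, `[c:1]1c(N(C(=O)c2nn[nH]n2)C[CH:3]=[CH2:2])c(c(OC)cc1)O>>N1(C(=O)c2nn[nH]n2)C[CH:3][CH2:2][c:1]2c1c(c(OC)cc2)O`. C1 is a ring carbon that carries no hydrogen and is the radical centre of the reactant. Next to it stands the ring carbon that bears the amide nitrogen. That nitrogen holds two further groups: a carbonyl group joined to a tetrazole ring, and an allyl group. The ring carbon on the far side of the nitrogen-bearing carbon holds a hydroxy group, and a methoxy group stands para to C1. In the allyl group, C2 is the terminal methylene and C3 is the inner carbon of the double bond, tied through a methylene to the nitrogen. The step is a closure of a six-membered ring by an aryl radical onto an allyl group. One bond forms, C2-C1, and none breaks as drawn. C2-C3 falls to a single bond, and the product carries its radical centre on C3, inside the new ring. How far apart are C2 and C1 at the saddle point, and how long is the C2-C3 bond there? The transition state has a C2-C1 length of 2.34 Å in the transition structure, set beside a C2-C1 distance of 1.51 Å at the product end of the path. For the bond between C2 and C3, the calculation finds C2-C3 of length 1.32 Å in the path's first minimum, a C2-C3 distance of 1.34 Å in the transition structure and a C2-C3 distance of 1.49 Å at the product end. How high is the barrier, and where does the product lie in energy? For the energies, the scale is gas-phase electronic energy, from the minimum on the reactant side. The source of energies and structures is a neural network potential, OrbMol v2. The ring closure has a barrier of 4.2 kcal/mol. The step as a whole shows a reaction energy that comes to -40.4 kcal/mol from one end of the path to the other. The path was followed from a single initial conformer. The potential approximates ωB97M-V/def2-TZVPD.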